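Bonds to make and break, by label, in `CC[C@H:5](C[Si](C)(C)C)[C:7](=O)[N:8]=[N+:3]=[N-:2]>>CC[C@H:5](C[Si](C)(C)C)[N:8]=[C:7]=O.[N:3]#[N:2]`: C5-N8 has to form, while C5-C7 and N8-N3 have to break. As drawn, from left to right, this step is a Curtius rearrangement.

Notes on the molecules. The reactant `CC[C@H:5](C[Si](C)(C)C)[C:7](=O)[N:8]=[N+:3]=[N-:2]` is an acyl azide. C7 is the carbonyl carbon, N8 is the azide nitrogen bonded to C7, N3 is the middle azide nitrogen with the formal plus charge, and N2 is the terminal nitrogen with the formal minus charge. The step gives two products, the isocyanate `CC[C@H](C[Si](C)(C)C)N=C=O` and dinitrogen `N#N`. Neither product carries a formal charge, and none of the drawn structures holds a ring.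

Now the account of the step, atom by atom. C5 starts out bonded to C7 and ends up bonded to N8, so the alkyl group moves from carbon to the neighbouring nitrogen in one step. N8-N3 breaks, and N3 and N2 leave as the dinitrogen molecule. As drawn, C7-N8 rises to a double bond, and N3-N2 rises to a triple bond. In the isocyanate, C7 has just two neighbours, N8 and the oxygen, with a double bond drawn to each. N8 also has two neighbours on each side of the arrow, but they change: C7 and N3 in the azide, C5 and C7 in the isocyanate.

What sits at the reacting atoms? C5 is a stereocentre and bears one hydrogen, an ethyl group and a trimethylsilylmethyl group. Its fourth bond goes to C7 in the reactant and to N8 in the product. The stereo mark at C5 is drawn the same on both sides, with N8 standing in the place that C7 held. Silicon is not attached to C5 directly: a methylene group stands between them, and silicon carries three methyl groups. C7 bears the carbonyl oxygen and no hydrogen. N8 and N3 carry no substituents beyond the atoms of the reacting chain.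

How far have C5-N8, C5-C7 and N8-N3 come at the saddle point?

At B3LYP-D3(BJ)/def2-SVP in the gas phase: electronic energies, counted from the minimum at the reactant end of the path; a bond's progress is the share made of its change in Wiberg bond order between the path's two ends. 33.3 kcal/mol up to the saddle point, -47.6 kcal/mol from end to end of the path. At the saddle point C5-N8 measures 2.21 Å (bond order 0.15), C5-C7 measures 1.60 Å (bond order 0.77) and N8-N3 measures 1.77 Å (bond order 0.50). At the saddle point the three forming and breaking bonds have come 33% of their way on the mean; its class, 165 steps computed alike, has a median of 35%, with eight of ten from 33% to 36%: this step lies at the lower edge of that span, within a point of its end. Halved at the median of their reaction energies, -47.7 kcal/mol, these steps show a median of 35% at the saddle points of the more downhill half and of 35% in the other half: within a point of each other: in this class the two halves do not part; this step is of the less downhill half. Taken class by class, 87 classes computed alike: the classes' saddle points lie at a median of 27% in the third with the most downhill median reaction energies (-107.9 kcal/mol to -31.5 kcal/mol), 39% in the middle third, 51% in the third at the uphill end (-9.5 kcal/mol to +39.7 kcal/mol); this step's class, at -47.7 kcal/mol, belongs to the first third; for related steps textbooks know this direction, the more downhill the earlier the saddle point, as the Hammond postulate. Within 2 points of the median of this step's class: there lie eight of ten or more of its steps, and so much a next step of the class has to allow for. On the same geometries the more reliable ωB97M-V/def2-TZVP gives this step a barrier of 25.9 kcal/mol and a reaction energy of -55.4 kcal/mol. At ωB97M-V/def2-TZVP the median reaction energy for this step's class would be about -56 kcal/mol in place of -47.7 kcal/mol.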